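Notes on this step, written out with labels: `O=S(=O)(c1ccccc1)[N:7]=[N+:2]=[N-:8].C/[CH:3]=[CH:5]\[N+](=O)[O-]>>C[C@H:3]1[N:8]=[N:2][N:7](S(=O)(=O)c2ccccc2)[C@H:5]1[N+](=O)[O-]`.

Take the azide chain atom by atom. N7 is the nitrogen bonded to sulfur, and that sulfur carries two oxygens and a phenyl ring, which puts the whole sulfonyl group directly on N7. N2 is the middle nitrogen and has the formal plus charge. N8 is the terminal nitrogen, has the formal minus charge and has nothing else attached to it.

On the alkene, C3 and C5 are the two doubly bonded carbons, each with one hydrogen. C3 carries the methyl group. C5 carries the nitro group, whose nitrogen is bonded straight to C5.

Two new bonds are drawn. N7-C5 forms, which joins the sulfonyl-bearing nitrogen to the nitro-bearing carbon, and N8-C3 forms, which joins the terminal nitrogen to the methyl-bearing carbon. The product is a five-membered ring running C3, N8, N2, N7, C5 and back to C3. In that ring C5-C3 drops to a single bond and N7-N2 drops to a single bond, with the sulfonyl group on N7, the methyl group on C3 and the nitro group on C5.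

As drawn, from left to right, this step is a 1,3-dipolar cycloaddition of an azide to an alkene.

The path has a single stage.

Now the energies. Energies are given in electronic energy at B3LYP-D3(BJ)/def2-SVP in the gas phase, unless something else is named, and a barrier is counted from the complex of the two partners. The charges are IAO charges and the bond orders are of Wiberg's kind, in the IAO basis.

The atoms to look at along the path are the pairs N7 and C5, N8 and C3. At 24% of the stretch of the path in which the bonds change the electronic energy at B3LYP-D3(BJ)/def2-SVP in the gas phase is 19.8 kcal/mol above the complex of the two partners, with N7-C5 at 2.30 Å (bond order 0.13), N8-C3 at 2.32 Å (0.16).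

Where on the path does the transition state lie? The transition state comes at 47% of the stretch of the path in which the bonds change.

How high does it stand? The calculation puts the climb at a 24.0 kcal/mol barrier in electronic energy above the complex of the two partners at B3LYP-D3(BJ)/def2-SVP in the gas phase. Beside it goes a 28.2 kcal/mol barrier in electronic energy above the complex of the two partners at ωB97M-V/def2-TZVP//B3LYP-D3(BJ)/def2-SVP in the gas phase.

How far have the bond changes come at that transition state? Judged by how far the bond changes have come at the transition state, 38% on average (under 40% early, over 60% late), the transition state is early; the per cent of the stretch says where it lies on the way, which is another measure.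

The same pairs, N7 and C5, N8 and C3, are the ones to read again. At 97% of the stretch of the path in which the bonds change the electronic energy at B3LYP-D3(BJ)/def2-SVP in the gas phase is 4.1 kcal/mol below the complex of the two partners, with N7-C5 at 1.57 Å (bond order 0.91), N8-C3 at 1.52 Å (0.95).

The point at 97% of that stretch is not the path's end: its energy stands 15.3 kcal/mol above the minimum at the product end of the path.

The calculation gives a reaction energy of -19.4 kcal/mol in electronic energy between the minima at the two ends of the path at B3LYP-D3(BJ)/def2-SVP in the gas phase.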